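In `CO[C-:6]([CH:3]=[CH2:9])[N+:1](C)=[CH2:5]>>CO[C:6]1=[CH:3][CH2:9][CH2:5][N:1]1C` the one bond that has to be made is C5-C9, and none has to be broken outright. As drawn, from left to right, this step is a 1,5-electrocyclisation of a C-vinyl azomethine ylide. The reactant is an open chain, neutral overall, with two formal charges: a negative charge on C6, which also bears the methoxy group, and a positive charge on N1, which also bears the methyl group. C5 is a methylene end, doubly bonded to N1. C9 is the other methylene end, doubly bonded to C3, the vinyl carbon attached to C6. The product is an uncharged molecule with a five-membered ring, and its drawing has no formal charge on any atom. N1-C5 drops to a single bond, and C3-C9 drops to a single bond. C6-C3 rises to a double bond, the one double bond of the product. Geometries, harmonic frequencies and energies are all computed at B3LYP-D3(BJ)/def2-SVP in the gas phase; in this class one molecule becomes another; a reaction energy here is the product side's energy less the reactant side's, taken between the reactant and the product, each at its lowest located minimum; free energies are for ideal gases at 298.15 K, each species at 1 atm. This step's reaction energy is -42.5 kcal/mol in electronic energy and -39.1 kcal/mol in free energy: a correction of +3.4 kcal/mol. By itself the entropy term is +1.8 kcal/mol: no molecule is gained or lost, so little free motion is traded for vibration or back; the remaining +1.6 kcal/mol of the correction comes from zero-point energy and thermal enthalpy. Class aside, over 14,077 computed steps in which one molecule becomes another, none larger than 26 non-hydrogen atoms, the median correction is 0.0 kcal/mol, four in five from -1.7 kcal/mol to +2.8 kcal/mol; without a class to go by, the estimate is the electronic reaction energy itself, give or take 2.8 kcal/mol. Among 124 counted steps of this class the median correction is +2.7 kcal/mol; +2.1 kcal/mol to +3.2 kcal/mol holds four in five; this step lies over that range. The finer rule puts the reaction energy in free energy of a further step of the class at its electronic reaction energy plus 2.7 kcal/mol, margin 0.6 kcal/mol (how far that range reaches from its median); such a margin covers the correction alone and says nothing of how accurate either reaction energy is. This step by the coarser rule: -42.5 kcal/mol unchanged, against -39.1 kcal/mol from the calculation, a gap of 3.4 kcal/mol, outside that rule's margin of 2.8 kcal/mol. With the class known, -42.5 kcal/mol plus 2.7 kcal/mol comes to -39.8 kcal/mol, which leaves 0.7 kcal/mol to the computed -39.1 kcal/mol, outside the class's margin of 0.6 kcal/mol; here the class's rule comes nearer.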